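Notes on this one, reading the reactant `CO[C@H:8]1[CH2:9][C:5](c2ccccc2)=[N:7]1` group by group. C8 carries the methoxy group, bound through its oxygen, plus one hydrogen, and it is the one stereocentre in the molecule. C5 carries the phenyl ring directly and has no hydrogen. C9 is a plain methylene with two hydrogens and no other group. N7 has no group of its own and is bonded to C5 and C8 alone.

The reactant has a four-membered ring of one nitrogen and three carbons, with one double bond in it. Going around the ring: C8, C9, C5, N7, and back to C8. Both group-bearing carbons, C5 and C8, are bonded to N7 and to C9. The methoxy group and the phenyl ring therefore sit on ring atoms that share two neighbours.

Now the reaction. The ring opens: C9-C8 breaks, C9-C5 rises to a double bond, N7-C8 rises to a double bond, and C5-N7 drops to a single bond. No bond forms between atoms that were unbonded in the reactant. Nothing enters and nothing leaves, so reactant and product are isomers.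

The product is `CO/[CH:8]=[N:7]\[C:5](c1ccccc1)=[CH2:9]`, an open chain that runs C9, C5, N7, C8, with a double bond at each end and a single bond in the middle. The methoxy group stays on C8, which keeps its hydrogen and is now one end of the chain. The phenyl ring stays on C5, now an inner atom of the chain. C9 is the other end, a terminal methylene that keeps both hydrogens. The stereocentre at C8 is gone, and the stereo marks in the product drawing belong to a double bond.

This reaction's class has a card, which rests on 35 reactions of our own computing; each is, as drawn, a four-electron ring opening of a 1-azetine, and has a path that joins its two ends; all of them are computed here along the path that forms the new stereogenic double bond in the (Z) form, start from a 2-methoxy-1-azetine with a group at position 4, a 2-phenyl-1-azetine with a group at position 4, a 4-methyl-1-azetine with a group at position 2 or a 1-azetine with a group at position 3, and have 11 to 15 non-hydrogen atoms in all. A barrier counts from the minimum at the reactant end of the path; all energies are electronic, at ωB97M-V/def2-TZVP//B3LYP-D3(BJ)/def2-SVP in the gas phase. The card's barriers have a median of 41.9 kcal/mol; eight of ten lie between 37.4 kcal/mol and 43.8 kcal/mol. How far such an estimate carries, the members show: left out in turn and given the median of the others, they are missed by 1.8 kcal/mol on the mean; for 69% of them the estimate lies within two kcal/mol. The card's estimate for this reaction, made without it, comes to 42.0 kcal/mol. The barrier from the calculation itself is 37.1 kcal/mol. Among the card's barriers this one lies under the lower end of the span that holds eight of ten. The estimate is 4.9 kcal/mol too high; this miss is larger than the card's mean error, 1.8 kcal/mol. At the saddle point, for C9-C8 eight of ten of the card's reactions have 2.15 Å to 2.23 Å, the card estimates 2.16 Å, and the calculation gives 2.16 Å. As judged by how far its bonds have changed, the saddle point is central.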